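I start with what sits on the reacting atoms, as I would with any scheme on a whiteboard. In `O=[C:2]=[CH:9]Cl`, C9 carries a chlorine and a hydrogen, and its neighbour C2 carries only the ketene oxygen. In `CC(C)[CH:7]=[O:3]`, C7 carries an isopropyl group and a hydrogen, and O3 is the aldehyde oxygen with nothing else on it. The chlorine and the isopropyl group therefore start on different partners, each on a carbon that has to find a new neighbour. Two bonds form, C9-C7 and C2-O3. C9-C2 drops to a single bond, and C7-O3 drops to a single bond. The product `CC(C)[C@H]1OC(=O)[C@@H]1Cl` is a lactone with a four-membered ring, and its chlorine and isopropyl group stand on neighbouring ring carbons.

The forecaster reasoned that C2 would be strongly electrophilic. It thought the chlorine should make C2 even more electron-poor. The forecaster expected the lone pairs on O3 to attack C2 first. It reasoned that the ketene part would then become enolate-like at C9 and that the aldehyde part would become oxocarbenium-like at C7. It thought the chlorine should help the negative character at C9 and that the isopropyl group should help the positive character at C7. The forecaster concluded that both groups should favour the same ordering. C9 would swing toward C7 only once that polarization was well developed. The forecaster pictured C2-O3 changing before C9-C7, on a path in two stages through one saddle point. The transition state should then be central, since the oxygen attack would be partly done and the carbon attack barely begun. The forecaster judged that the chlorine should lower the barrier somewhat.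

Now to the path itself. The level is B3LYP-D3(BJ)/def2-SVP in the gas phase and the energies are given in electronic energy, unless something else is named; a barrier is counted from the complex of the two partners. The bond orders are of Wiberg's kind, in the IAO basis and the charges are IAO charges.

Where do the two pairs of reacting atoms stand on the climb? At 25% of the stretch of the path in which the bonds change the electronic energy at B3LYP-D3(BJ)/def2-SVP in the gas phase is 19.0 kcal/mol above the complex of the two partners, with C9-C7 at 2.45 Å (bond order 0.21), C2-O3 at 1.75 Å (0.44).

Where along that stretch is the top of the climb? The transition state comes at 27% of the stretch of the path in which the bonds change. The blind forecast that the transition state would be central does not hold: judged by how far the bond changes have come, the transition state is early.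

What does a chemist have to pay to get over it? The climb in the calculation comes out as a 19.1 kcal/mol barrier in electronic energy above the complex of the two partners at B3LYP-D3(BJ)/def2-SVP in the gas phase. Beside it stands a 21.4 kcal/mol barrier in electronic energy above the complex of the two partners at ωB97M-V/def2-TZVP//B3LYP-D3(BJ)/def2-SVP in the gas phase. As for the height of the climb, the blind forecast of 24.0 kcal/mol for the barrier in electronic energy above the complex of the two partners at B3LYP-D3(BJ)/def2-SVP in the gas phase came out 4.9 kcal/mol too high.

Turning to the shape of the path: the blind forecast that the path would run in two stages does not hold: the path has a single stage.

How far along the stretch does each new bond get to the middle of its change? C2-O3 reaches half of its change at 29% of the stretch of the path in which the bonds change. C9-C7 reaches half of its change at 41% of that stretch. On the sequence, the blind forecast that C2-O3 would change before C9-C7 along the path has the numbers leaning in its favour: they put C2-O3 ahead, though not by enough on every measure for a firm call.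

The product end of the stretch is the place to look at the same two bonds once more. At 98% of the stretch of the path in which the bonds change the electronic energy at B3LYP-D3(BJ)/def2-SVP in the gas phase is 16.3 kcal/mol below the complex of the two partners, with C9-C7 at 1.63 Å (bond order 0.93), C2-O3 at 1.38 Å (0.99).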